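We have this on the board: `Br/[CH:7]=[CH:3]/COC/[CH:6]=[CH:5]/[CH:1]=[CH2:9]>>Br[C@@H:7]1[CH2:9][CH:1]=[CH:5][C@H:6]2COC[C@H:3]21`. A bromine sits on C7, and C7 is doubly bonded to C3. C3 carries a methylene, then an oxygen, then a second methylene, and that chain ends on C6. C6 is doubly bonded to C5, C5 is joined to C1, and C1 is doubly bonded to the terminal methylene C9. Two bonds form, C9-C7 and C6-C3. C1-C5 rises to a double bond. C9-C1, C5-C6 and C7-C3 each drop to a single bond. The drawn product has a six-membered carbocycle fused to a five-membered ring that holds the oxygen.

As drawn, from left to right, this step is an intramolecular Diels-Alder reaction.

The forecaster judged the electronic driving force to be weak, with only a bromine and an alkyl tether on the reacting carbons. It expected the tether to lower the barrier somewhat, and it expected the closing ring to raise it a little. The forecaster reasoned that the short tether should hold C6 and C3 close, so that C6-C3 should form ahead of C9-C7. It reasoned that the bromine on C7 should make C9-C7 lag. The forecaster expected the transition state to be central, roughly midway along the path. It expected the path to run in one stage, through a single transition state with no intermediate.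

We fix our terms here: unless the sentence names something else, read every energy as electronic energy at B3LYP-D3(BJ)/def2-SVP in the gas phase and every barrier as measured from the minimum at the reactant end of the path. The bond orders are of Wiberg's kind, in the IAO basis.

Let us watch C9-C7 and C6-C3 along the path. The point at 3% of the stretch of the path in which the bonds change has an electronic energy at B3LYP-D3(BJ)/def2-SVP in the gas phase of 10.2 kcal/mol above the minimum at the reactant end of the path, with 2.73 Å for C9-C7 (bond order 0.06), 2.62 Å for C6-C3 (0.06).

Where does the transition state lie? The transition state lies at 44% of the stretch of the path in which the bonds change.

How far have the two forming bonds come at that saddle point? The blind forecast that the transition state would be central does not hold: the two forming bonds have made 34% of their change in bond order at the transition state, on average: by that measure (under 40% early, over 60% late) it is early; where it lies on the way, in per cent of the stretch, is another measure.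

How high is the pass? Our calculation gives a barrier of 25.0 kcal/mol in electronic energy above the minimum at the reactant end of the path at ωB97M-V/def2-TZVP//B3LYP-D3(BJ)/def2-SVP in the gas phase. The path itself has a barrier of 20.5 kcal/mol in electronic energy above the minimum at the reactant end of the path at B3LYP-D3(BJ)/def2-SVP in the gas phase. The blind forecast of 27.0 kcal/mol for the barrier in electronic energy above the minimum at the reactant end of the path at B3LYP-D3(BJ)/def2-SVP in the gas phase proved 6.5 kcal/mol too high.

Each forming bond has its own midpoint: C9-C7 is half changed at 53% of the stretch of the path in which the bonds change, and C6-C3 is half changed at 55% of that stretch.

In what sequence do the two forming bonds change? The blind forecast that C6-C3 would change before C9-C7 along the path stays open: the calculation does not settle it.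

How many stages does the path have? The forecast that the path would run in one stage holds: the path runs in one stage.

On the far side of the saddle point we look again at C9-C7 and C6-C3. The point at 96% of the stretch of the path in which the bonds change has an electronic energy at B3LYP-D3(BJ)/def2-SVP in the gas phase of 22.8 kcal/mol below the minimum at the reactant end of the path, with 1.65 Å for C9-C7 (bond order 0.96), 1.75 Å for C6-C3 (0.89).

The path goes on beyond the point at 96% of that stretch: the energy there is still 19.8 kcal/mol above the minimum at the product end of the path. The step has a reaction energy of -42.6 kcal/mol in electronic energy between the minima at the two ends of the path at B3LYP-D3(BJ)/def2-SVP in the gas phase.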